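`C[n:2]1[n:3][n:9][c:7](-c2ccccc2C2OCCO2)[n:5]1`

The methyl group sits on N2, and the aryl group sits on C7. The reactant is built on a five-membered ring of four nitrogen atoms and one carbon atom. N5 is bonded to both N2 and C7, while N3 and N9 are bonded to each other and bear no group. The aryl ring carries, at the position next to its link to the tetrazole, a second five-membered ring with two oxygen atoms.

The step is drawn as `C[n:2]1[n:3][n:9][c:7](-c2ccccc2C2OCCO2)[n:5]1>>C[N-:2][N+:5]#[C:7]c1ccccc1C1OCCO1.[N:3]#[N:9]`. The step drawn here, read from left to right, is a loss of dinitrogen from a 2,5-disubstituted tetrazole to a nitrile imine. Two ring bonds break, C7-N9 and N2-N3. N3 and N9 leave as dinitrogen, while N2, N5 and C7 stay joined in a chain that keeps the methyl and aryl groups.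

What should such a step cost, and how should it run? From the structures, the forecaster reasoned that the price would lie in the ring's lost stabilisation and in stretching two bonds at once. It expected the payback from the dinitrogen triple bond and the delocalised nitrile imine to come only after that stretching. The forecaster judged that these costs would set the height of the barrier. The forecaster reasoned that N2-N3 would be the weaker of the two bonds and that the lone pair on the methylated N2 would assist its cleavage. It expected N2-N3 to lengthen first, with C7-N9 following. The forecaster pictured a single stage with no intermediate. The transition state should sit central on the path, with both bonds stretched and neither severed.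

Now the calculation. The level is B3LYP-D3(BJ)/def2-SVP in the gas phase and the energies are given in electronic energy, unless something else is named; a barrier is counted from the minimum at the reactant end of the path. Charges are IAO charges and bond orders are Wiberg bond orders in the IAO basis.

Where do N2-N3 and C7-N9 stand on the climb? At 26% of the stretch of the path in which the bonds change the electronic energy at B3LYP-D3(BJ)/def2-SVP in the gas phase is 29.6 kcal/mol above the minimum at the reactant end of the path, with C7-N9 at 1.43 Å (bond order 1.10), N2-N3 at 1.82 Å (0.74).

How high is the saddle point? The calculation gives a 50.4 kcal/mol barrier in electronic energy above the minimum at the reactant end of the path at ωB97M-V/def2-TZVP//B3LYP-D3(BJ)/def2-SVP in the gas phase. The path's own figure is a 42.5 kcal/mol barrier in electronic energy above the minimum at the reactant end of the path at B3LYP-D3(BJ)/def2-SVP in the gas phase. The blind forecast of 42.0 kcal/mol for the barrier in electronic energy above the minimum at the reactant end of the path at B3LYP-D3(BJ)/def2-SVP in the gas phase came out 0.5 kcal/mol too low, which counts as a hit.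

Where on the path does the transition state lie? The transition state lies at 55% of the stretch of the path in which the bonds change. As for its character, the blind forecast that the transition state would be central does not hold: judged by how far the bond changes have come at the transition state, 68% on average (under 40% early, over 60% late), the transition state is late; the per cent of the stretch says where it lies on the way, which is another measure.

Does one of N2-N3 and C7-N9 change ahead of the other? The blind forecast that N2-N3 would change before C7-N9 along the path has the numbers leaning in its favour: on the climb they put N2-N3 ahead, though not by enough on every measure for a firm call.

How many stages does the change take? The forecast that the path would run in one stage holds: along the path the bonds change in one stage.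

Where do C7-N9 and N2-N3 stand at the far end of that stretch? At 98% of the stretch of the path in which the bonds change the electronic energy at B3LYP-D3(BJ)/def2-SVP in the gas phase is 30.0 kcal/mol above the minimum at the reactant end of the path, with C7-N9 at 2.41 Å (bond order 0.08), N2-N3 at 2.54 Å (0.08). The point at 98% of that stretch is not the path's end: its energy stands 8.5 kcal/mol above the minimum at the product end of the path. The step has a 21.5 kcal/mol reaction energy in electronic energy between the minima at the two ends of the path at B3LYP-D3(BJ)/def2-SVP in the gas phase.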